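What changes, atom by atom, between the two sides of this step?

Let us start from the drawing, which sets the two sides out with their atoms labelled: `Clc1cc[n:1]cc1.FC(F)(F)[C:6](=[O:7])[O:2][OH:8]>>Clc1cc[n+:1]([O-:8])cc1.FC(F)(F)[C:6]([OH:7])=[O:2]`.

As drawn, from left to right, this step is an oxidation of a pyridine at nitrogen to its N-oxide by a peracid.

Take the peracid on the left. Its carbon C6 carries a trifluoromethyl group and is the centre of the acid function. O7 is a carbonyl oxygen, doubly bonded to C6. O2 is singly bonded to C6 and starts a peroxy chain, in which O2 is bonded to O8 and O8 to H8. Its partner on the left is a pyridine with a chlorine at the ring position para to the nitrogen N1. As drawn, N1 carries no hydrogen and no formal charge.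

On the right stand the N-oxide and trifluoroacetic acid. In the N-oxide, N1 bears a formal plus charge and O8 a formal minus charge, and each molecule in the drawing is neutral overall.

Two bonds are new on the product side: N1-O8 and H8-O7. Two bonds are gone: O8-H8 and O8-O2. O8 is the atom that passes from one molecule to the other: on the left it is bonded to O2 and H8, on the right to N1 alone. H8 changes partner as well, from O8 to O7. At C6 the two oxygens exchange their roles. C6-O7 drops to a single bond, and O2-C6 rises to a double bond.

Geometries, harmonic frequencies and energies are all computed at B3LYP-D3(BJ)/def2-SVP in the gas phase; in this class two molecules become two others; both reaction energies are taken between the separate, relaxed molecules of the two sides, the reactant side's energy being taken off the product side's; free energies are for ideal gases at 298.15 K, each species at 1 atm; the entropy term of a correction is minus that temperature times the change of entropy, so a loss of entropy gives it a plus sign. A correction of +1.2 kcal/mol leads from this step's reaction energy of -27.8 kcal/mol in electronic energy to -26.6 kcal/mol in free energy. By itself the entropy term is +0.7 kcal/mol: no molecule is gained or lost, so almost none of the free motion becomes vibration, or vibration free motion; the remaining +0.5 kcal/mol of the correction comes from zero-point energy and thermal enthalpy. For the 2,488 computed steps of whatever class in which two molecules become two others, the largest with 24 non-hydrogen atoms, the correction has a median of +1.9 kcal/mol, and four in five lie between -0.1 kcal/mol and +3.9 kcal/mol; a step of an unknown class can go by the rule by the count of molecules: its electronic reaction energy alone, with a margin of 3.9 kcal/mol. A step run backwards has the opposite correction, though, so that estimate holds only for steps like those counted. For the 58 steps counted in this class alone the correction has a median of +1.0 kcal/mol and spans +0.8 kcal/mol to +1.7 kcal/mol in four cases of five; the step told here stands inside that range. The reaction energy in free energy of a further step of this class is estimated as its electronic reaction energy plus 1.0 kcal/mol, the margin being 0.7 kcal/mol (how far that range reaches from its median: at least four in five of the counted steps stay within that margin); the two margins come from how far the corrections scatter; the error of the level itself is in neither; the class's margin, 0.7 kcal/mol, is more than half of its median correction's 1.0 kcal/mol: the class's rule tells the sign of the correction rather than its size. Worked on this step, the rule by the count of molecules keeps -27.8 kcal/mol; the calculation has -26.6 kcal/mol; the two lie 1.2 kcal/mol apart, inside the count's margin of 3.9 kcal/mol. By the class's rule the estimate is -27.8 kcal/mol plus 1.0 kcal/mol, or -26.8 kcal/mol: a gap of 0.2 kcal/mol to the computed -26.6 kcal/mol, inside that rule's margin of 0.7 kcal/mol; on this step the class's rule is the closer of the two.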